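I start with what the two paths share. They leave from one reactant, `CCC[C:2]1=[CH:8][C:9](=O)[C@@H:4]1C`. I read it slowly. The reactant holds a four-membered ring. Its members are C2, C8, C9 and C4. C2 carries a propyl chain, C4 carries a methyl group and a hydrogen, and C9 carries the carbonyl oxygen. The ring double bond is C8-C2.

Now the bonds. One bond breaks, and it is C9-C4. That is the same bond on both paths. The drawing marks no new connection between atoms. The ring simply opens to a chain, with the atoms in the sequence C4, C2, C8, C9. The rest is a shift of bonds already there. C9-C8 rises to a double bond. C2-C4 rises to a double bond. C8-C2 drops to a single bond. C9 ends up with two double bonds, one to C8 and one to its oxygen.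

Here is the fork. I look at the new double bond, C2-C4. C4 holds the methyl group and a hydrogen. C2 holds the propyl chain and C8. Two arrangements are possible about that bond, and each one has its own path. The E-alkene path ends at `CCC/[C:2]([CH:8]=[C:9]=O)=[CH:4]\C`. The Z-alkene path ends at `CCC/[C:2]([CH:8]=[C:9]=O)=[CH:4]/C`. Same atoms, same broken bond, two names.

That leaves me three questions. Where on each path does the transition state stand? How high is each barrier? Do the two products differ in energy?

I fix one term now: by bond order is meant the Wiberg bond order in the IAO basis, at B3LYP-D3(BJ)/def2-SVP. I take the position of the transition states. The transition state is central in both paths. Next I look at the breaking bond at those two saddle points. The two paths are about the same in the C9-C4 distance and the share of its change in bond order that C9-C4 has made, all at the transition state.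

On to the heights. Unless something else is named, an energy here is an electronic energy at ωB97M-V/def2-TZVP on geometries from B3LYP-D3(BJ)/def2-SVP in the gas phase and a barrier is counted from the reactant at its lowest located minimum. Both paths share that zero, and I set them side by side from it. From the Z-alkene path to the E-alkene path the barrier in electronic energy above the reactant at its lowest located minimum at ωB97M-V/def2-TZVP//B3LYP-D3(BJ)/def2-SVP in the gas phase goes down by 3.9 kcal/mol, from 32.3 kcal/mol to 28.4 kcal/mol. I write the verdict down. The E-alkene path is favoured over the Z-alkene path, of the paths computed.

I turn to the far ends of the two paths, the products I drew at the fork. The reaction energy in electronic energy between the reactant and the product, each at its lowest located minimum at ωB97M-V/def2-TZVP//B3LYP-D3(BJ)/def2-SVP in the gas phase on the Z-alkene path, 1.7 kcal/mol, and that on the E-alkene path, 1.2 kcal/mol, are about the same.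

One more look at the two barriers, now on the geometry's own footing, and I am done. The barrier in electronic energy above the reactant at its lowest located minimum at B3LYP-D3(BJ)/def2-SVP in the gas phase on the E-alkene path, 25.3 kcal/mol, is lower than that on the Z-alkene path, 29.4 kcal/mol.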